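Take `CS(=O)(=O)[N:4]=[N+:6]=[N-:7].c1cc([C:1]#[CH:3])co1>>CS(=O)(=O)[n:4]1[n:6][n:7][cH:3][c:1]1-c1ccoc1`: N4-C1 and N7-C3 have to form, and no bond is drawn as breaking. N4 and N7 are the two end nitrogens of the azide, with N6 between them, and C1 and C3 are the two carbons of the alkyne. C1 bears the furan ring, C3 a hydrogen. In this reaction N4 carries the methylsulfonyl group. The other member swaps that group for 3-cyanophenyl: `N#Cc1cccc([N:4]=[N+:6]=[N-:7])c1` stands in place of `CS(=O)(=O)[N:4]=[N+:6]=[N-:7]`, with the same partner `C#Cc1ccoc1`. The change therefore sits directly on N4, an atom that gains a bond, while N7 stands at the other end of the azide.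

What has to be known? Does the swap touch the barrier at all, and in which direction? Does a group on N4 show only at the bond on N4, or at N7-C3 as well? And where does each step end?

The setting, unless another is named: electronic energy, ωB97M-V/def2-TZVP//B3LYP-D3(BJ)/def2-SVP, the gas phase, with a barrier measured from the separated molecules. For this swap on N4, going from the methylsulfonyl member to the 3-cyanophenyl member lowers the barrier in electronic energy above the separated molecules at ωB97M-V/def2-TZVP//B3LYP-D3(BJ)/def2-SVP in the gas phase by 2.7 kcal/mol, from 20.8 kcal/mol to 18.1 kcal/mol.

A barrier is a single energy, and the structure behind it still has to be looked at. At each transition state the reacting atoms form a ring of five atoms. How long is N4-C1, the bond on the atom that carries the group, and how long is N7-C3? N7-C3 at the transition state of the methylsulfonyl member, 2.04 Å, is shorter than N4-C1, 2.32 Å. In the other member, N4-C1 at the transition state of the 3-cyanophenyl member, 2.34 Å, is longer than N7-C3, 2.06 Å.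

A second measure stands beside distance, and here by bond order is meant the Wiberg bond order in the IAO basis, at B3LYP-D3(BJ)/def2-SVP. Do the two members differ in these quantities, taken bond by bond? The two members are about the same in the N4-C1 distance, the N7-C3 distance, the share of its change in bond order that N4-C1 has made and the share of its change in bond order that N7-C3 has made, all at the transition state. As for the place on the path, the transition state is early in both members.

That leaves the end of the step. The products are `CS(=O)(=O)[n:4]1[n:6][n:7][cH:3][c:1]1-c1ccoc1` and `N#Cc1cccc(-[n:4]2[n:6][n:7][cH:3][c:1]2-c2ccoc2)c1`, each with N4-C1 and N7-C3 in a five-membered ring. Where does each member end, relative to its separated molecules? The reaction energy in electronic energy between the separate, relaxed molecules of the two sides at ωB97M-V/def2-TZVP//B3LYP-D3(BJ)/def2-SVP in the gas phase for the 3-cyanophenyl member, -70.8 kcal/mol, is lower than that for the methylsulfonyl member, -64.0 kcal/mol.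

One last check: how far does the effect on the barrier hang on the level of theory? The barrier in electronic energy above the separated molecules at B3LYP-D3(BJ)/def2-SVP in the gas phase for the 3-cyanophenyl member, 11.5 kcal/mol, is lower than that for the methylsulfonyl member, 13.0 kcal/mol.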